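Take the structures as drawn, and keep your eye on what sits at the reacting atoms: `Brc1ccc([C:3]2=[CH:6][CH2:8]O[CH2:5]2)cc1>>Brc1ccc(-[c:3]2[cH:6][cH:8]o[cH:5]2)cc1.[H][H]`. As drawn, from left to right, this step is a loss of dihydrogen from a five-membered ring (a 1,4-elimination across the ring).

What do you find at C8? It is a ring carbon bonded to the ring oxygen and to C6, and it carries two hydrogens, H8 and a second one. And at C5? It has that same oxygen on one side, C3 on the other, and again two hydrogens, H5 and a second one. The oxygen is the one atom between C8 and C5. C3 bears a para-bromophenyl group, and its double-bond partner C6 bears one hydrogen. The molecule on the left is a dihydrofuran with that aryl group on C3.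

What stands on the right? There are two molecules: a furan with the para-bromophenyl group on C3, where C8 and C5 carry one hydrogen each, and dihydrogen. Which bond is new? H8-H5 forms. Which are gone? H8-C8 breaks and C5-H5 breaks. Now draw the furan with localised double bonds: C8-C6 rises to a double bond, C3-C5 rises to a double bond, and C6-C3 drops to a single bond.

The energies are electronic, in the gas phase; by reaction energy is meant the difference between the separate, relaxed molecules of the two sides; the two levels differ in how the energy is computed, not in the structures: the geometries are those of B3LYP-D3(BJ)/def2-SVP. This step's reaction energy reads 12.1 kcal/mol at B3LYP/def2-SVP and 13.7 kcal/mol at B3LYP-D3(BJ)/def2-SVP; that is a shift of +1.6 kcal/mol. Within the class, over 210 counted steps, shifts run from +1.4 kcal/mol to +2.1 kcal/mol in eight cases of ten, with a median of +1.7 kcal/mol; among those counted, this step lies inside that span. Given a further step of the class, its reaction energy at B3LYP/def2-SVP plus 1.7 kcal/mol stands for the one at B3LYP-D3(BJ)/def2-SVP, with a margin of 0.4 kcal/mol, that span's farthest reach from its median; what the margin covers is the shift's spread among the counted steps, not the error of either level. Applied to this step, the rule turns 12.1 kcal/mol into 13.8 kcal/mol (plus 1.7 kcal/mol), where B3LYP-D3(BJ)/def2-SVP gives 13.7 kcal/mol, a gap of 0.1 kcal/mol, inside the margin.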